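`COC(OC)[C:2]1=[CH:7][C@@H:3](C)[N:8]=[N:5][CH2:1]1>>COC(OC)[C:2](/[CH:7]=[CH:3]\C)=[CH2:1].[N:8]#[N:5]`

`COC(=O)O[C:2]1=[CH:7][C@@H:3](C)[N:8]=[N:5][CH2:1]1>>COC(=O)O[C:2](/[CH:7]=[CH:3]\C)=[CH2:1].[N:8]#[N:5]`

Read from left to right, both reactions drawn here are of one class: each is a retro-Diels-Alder loss of dinitrogen from a 3,6-dihydropyridazine to a diene.

Same in the dimethoxymethyl member and the methoxycarbonyloxy member: the reactant is a six-membered ring of C1, C2, C7, C3, N8 and N5, with one double bond between C2 and C7 and another between N8 and N5. C1 is a methylene carbon joining C2 to N5. C3 is a stereocentre carrying a methyl group, and it stands between C7 and N8. Two bonds break, C3-N8 and C1-N5, and this frees N8 and N5 from the ring. N5-N8 rises to a triple bond. C3-C7 and C2-C1 each rise to a double bond, and C7-C2 drops to a single bond. The one group that changes stands on C2: in the dimethoxymethyl member a carbon bearing two methoxy groups, in the methoxycarbonyloxy member a carbonate joined through oxygen. C2 belongs to neither breaking bond. It is bonded directly to C1, an atom of a breaking bond, and it is one atom away from C3. The products are dinitrogen and an open-chain diene, with the methylene end on C2 and the methyl group on C3, cis to C2 across C3-C7.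

A barrier means, for both members, the height above the reactant at its lowest located minimum; the numbers compared are electronic energies in the gas phase; gaps of 1.0 kcal/mol or less are left uncalled; no structure is optimised anew for either level: the geometries are those of B3LYP-D3(BJ)/def2-SVP.

For the dimethoxymethyl member the barrier at M06-2X/def2-TZVP is 16.5 kcal/mol, for the methoxycarbonyloxy member it is 16.1 kcal/mol: the two lie 0.4 kcal/mol apart, too close to call.

At ωB97M-V/def2-TZVP one finds a barrier of 18.2 kcal/mol for the dimethoxymethyl member and of 17.1 kcal/mol for the methoxycarbonyloxy member, a gap of 1.1 kcal/mol with the methoxycarbonyloxy member as the lower.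

The barriers move by +1.7 kcal/mol for the dimethoxymethyl member and by +1.0 kcal/mol for the methoxycarbonyloxy member between M06-2X/def2-TZVP and ωB97M-V/def2-TZVP; the gap between the two, counted as the methoxycarbonyloxy member's barrier less the dimethoxymethyl member's, changes from -0.4 kcal/mol to -1.1 kcal/mol, by 0.7 kcal/mol.

Over 315 counted pairs, made of 253 reactions of this class, the median size of a barrier's move is 1.1 kcal/mol, that of a gap's move 0.2 kcal/mol; 0.3 kcal/mol or less is the move of eight gaps in ten; among the 146 pairs with a called gap at M06-2X/def2-TZVP the order is the same at ωB97M-V/def2-TZVP for 133, the other way round for none and too close to call for 13; this pair is one of those counted.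

Where a further pair of the class comes in, carry the gap over from M06-2X/def2-TZVP to ωB97M-V/def2-TZVP unchanged and allow 0.3 kcal/mol, which covers eight cases of ten; against a gap's 0.2 kcal/mol, a barrier's own median move is 1.1 kcal/mol: twice as much or more; these numbers leave aside how near either level comes to the truth.

With 0.7 kcal/mol, the move of this pair's gap lies beyond the allowance of 0.3 kcal/mol; too close to call at M06-2X/def2-TZVP, the pair's order is called at ωB97M-V/def2-TZVP: the methoxycarbonyloxy member has the lower barrier.

How often such an estimate holds was counted on some computed cases of the class; for further cases it may hold less often.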